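`CC(C)(C)CC[C@]1([C:2](c2cc(Cl)c(Cl)s2)=[O:1])CCNC1.[FeH2:6]<-1<-2(<-[C-]#[O+])<-[P:7](C)(C)CC[NH:8]2CC[P:9]1(C)C`

The organic partner is a ketone, and its carbonyl carbon C2 is bound to O1, to a dichlorothiophene ring at the carbon next to sulfur, and to a quaternary carbon of a pyrrolidine ring. That quaternary carbon is a stereocentre and also carries a chain ending in a tert-butyl group. The pyrrolidine nitrogen is a secondary amine and stays untouched in the drawing. The ketone meets an iron dihydride pincer complex: `CC(C)(C)CC[C@]1([C:2](c2cc(Cl)c(Cl)s2)=[O:1])CCNC1.[FeH2:6]<-1<-2(<-[C-]#[O+])<-[P:7](C)(C)CC[NH:8]2CC[P:9]1(C)C>>CC(C)(C)CC[C@]1([C@@H:2](c2cc(Cl)c(Cl)s2)[O-:1])CCNC1.[FeH+:6]<-1<-2(<-[C-]#[O+])<-[NH:8](CC[P:7]2(C)C)CC[P:9]1(C)C`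

Energies and geometries were produced by OrbMol v2, which is a neural network potential. The two drawn molecules make up one complex at the start. As drawn, the step is a hydride transfer from iron to a carbonyl carbon, which gives an ion pair. In the starting complex Fe6 holds carbon monoxide and an amine pincer with two dimethylphosphino arms. Ethane bridges link N8 to P7 and to P9, and all three of these atoms are bonded to Fe6. H6a and H6b are both bonded to Fe6, and H8 is bonded to N8. As drawn, C2-H6b forms while Fe6-H6b breaks. In the drawing of the end, C2 carries O1, the former H6b, the thiophene ring and the pyrrolidine carbon, and it is a new stereocentre. O1 bears the negative charge and Fe6 bears the positive one. H6a and H8 keep their places.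

The drawing leaves several matters open. Which spin state do the points take? How far does H6b sit from C2 and from Fe6 at the top? Is H8 already in contact with O1 there? Does H6b part from Fe6 fully at the finish? Do the two ions drift apart? How much energy does the transfer cost?

The answers follow in turn. All three points were computed with paired spins, as a singlet. Bond lengths at the start and the end are left out, as too few were checked. At the top C2-H6b reads 1.65 Å, and Fe6-H6b measures 1.65 Å at the top. O1···H8 is 2.17 Å at the top, and at the top N8-H8 reads 1.02 Å. At the top O1-C2 reads 1.25 Å, and at the top Fe6-H6a measures 1.55 Å. At the top Fe6-P7 measures 2.17 Å, and at the top Fe6-P9 stands at 2.21 Å. At the end H6b still bridges to Fe6, though no bond is drawn. At the end H8 is still on N8 and holds O1, and the two ions lie together as a pair.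

The energies complete the walk. OrbMol v2 was fitted to ωB97M-V/def2-TZVPD; a small network taught at this level on like steps corrected the electronic energies. The electronic energies contain no zero-point energy, while a hydrogen moves in this step. Barriers count from the starting minimum, as gas-phase electronic energy. This step has a barrier of 6.9 kcal/mol, alongside 5.4 kcal/mol for the reverse step. One arrangement and conformer of the partners was followed, and a lower one is not ruled out. The second minimum sits 1.5 kcal/mol above the first. The remaining steps of the cycle were left out.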